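In `[CH:9]#[N+:4][CH2-:6].CN(C)[CH:8]=[CH2:5]>>CN(C)[C@@H:8]1[CH2:6][N:4]=[CH:9][CH2:5]1`, a dimethylamino group sits on C8 of the alkene, whose other end, C5, is an unsubstituted methylene carbon, while the ylide has N4 between C9, which bears one hydrogen, and the methylene carbon C6. The step drawn here, read from left to right, is a 1,3-dipolar cycloaddition of a nitrile ylide to an alkene. N4 carries the formal positive charge and C6 the formal negative charge, and a triple bond joins N4 to C9. The new bond C9-C5 forms at the hydrogen-bearing end of the ylide, and the new bond C6-C8 forms at its methylene end. C5-C8 drops to a single bond, and the triple bond at N4 becomes a double bond to C9. The product is a five-membered ring of C8, C6, N4, C9 and C5 with no formal charges, and C8, which carries one hydrogen, is its stereocentre. No structure was relaxed in a solvent model: each such model acts on the gas-phase geometries as they are; the level is B3LYP-D3(BJ)/def2-SVP throughout, and the kind of energy is electronic; the zero of every barrier is the separated molecules. In the gas phase this step's barrier is 6.0 kcal/mol; in a conductor-like polarizable continuum model of toluene it is 6.5 kcal/mol: a change of +0.5 kcal/mol. Looking at all 166 counted steps of this class, the shift of the barrier has +1.0 kcal/mol as its median and +0.5 kcal/mol to +1.5 kcal/mol as the span of eight in ten; this step is one of the counted; it lies at the lower edge of that span. Turning to a further step of this class, the barrier in the gas phase plus 1.0 kcal/mol serves as the estimate of the one in the conductor-like model of toluene, the margin being 0.5 kcal/mol, the farthest that the span runs from its median; what the margin covers is the shift's spread among the counted steps, not a model's error. Taking this step as the case, 6.0 kcal/mol plus 1.0 kcal/mol is 7.0 kcal/mol, and the calculation in the conductor-like model of toluene has 6.5 kcal/mol, and that leaves 0.5 kcal/mol, inside the margin; the barrier in the gas phase, left as it is, lies just as far from the value computed in the conductor-like model of toluene, 0.5 kcal/mol.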